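`[Br-:8].C1CC[CH:2]([Br:7])C1`

What would somebody think on seeing a bromide ion beside a five-membered ring that bears one bromine? The forecaster thought of a substitution at the ring carbon C2. It reasoned that the incoming ion would approach from the side opposite the bromine that leaves. The forecaster argued that the two bromines are the same element, so that the saddle point should be symmetric. From this it reasoned that the two partial bonds should have the same length and that the transition state would be central. For the lengths, the forecaster assumed a normal single bond between carbon and bromine as its base and expected each partial bond to be stretched beyond it by the same amount. For the height, the forecaster reasoned that a secondary carbon should cost something beyond a primary one, and it expected the number to be the direct ascent from the free partners.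

What has to be known before any of this can be tested? To begin with, who is who: partner A is `[Br-]`, which bears Br8, and partner B is `BrC1CCCC1`, which bears C2 and Br7. The drawn reaction is `[Br-:8].C1CC[CH:2]([Br:7])C1>>C1CC[CH:2]([Br:8])C1.[Br-:7]`. Br8-C2 forms and C2-Br7 breaks, and nothing else in the ring changes its connections.

Where do the two bonds start and end? The calculation gives a C2-Br7 distance of 2.03 Å at the reactant end of the path and a Br8-C2 distance of 2.03 Å at the product end of the path. How long are they at the saddle point? There the calculation finds 2.84 Å for Br8-C2 and 2.84 Å for C2-Br7 at the transition state. Is this one saddle point of the right kind? It has a single imaginary frequency of 245i cm-1, and in that motion Br8-C2 makes up 50% of the stretching of the two forming and breaking bonds in the imaginary mode.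

How much bonding is left at such distances? A convention is needed here: the bond orders are of Wiberg's kind, in the IAO basis and the charges are IAO charges, at B3LYP-D3(BJ)/ma-def2-SVP (no p functions on hydrogen). The calculation then gives Br8-C2 with a bond order of 0.27 at the transition state and C2-Br7 with a bond order of 0.28. On the average progress, the two forming and breaking bonds have made 50% of their change in bond order on average. As for the charge, partner A has given up 0.21 e of charge at the transition state.

How high does this saddle point lie? Another convention is needed to read the answer: unless something else is named, an energy here is an electronic energy at ωB97M-V/def2-TZVP on geometries from B3LYP-D3(BJ)/ma-def2-SVP (no p functions on hydrogen) in a conductor-like polarizable continuum model of acetonitrile, and a barrier is counted from the separated molecules; the geometries were optimised in that medium too. The calculation gives a barrier of 18.5 kcal/mol in electronic energy above the separated molecules at ωB97M-V/def2-TZVP//B3LYP-D3(BJ)/ma-def2-SVP (no p functions on hydrogen) in a conductor-like polarizable continuum model of acetonitrile. What do the two sides differ by? The calculation gives a reaction energy of 0.0 kcal/mol in electronic energy between the separate, relaxed molecules of the two sides at ωB97M-V/def2-TZVP//B3LYP-D3(BJ)/ma-def2-SVP (no p functions on hydrogen) in a conductor-like polarizable continuum model of acetonitrile. Where is the cost of the ascent paid? On the split into parts, the 0.0 kcal/mol of electronic energy to distort partner A, the 22.0 kcal/mol of electronic energy to distort partner B and the electronic interaction energy of -6.8 kcal/mol between them add up to the barrier of 15.2 kcal/mol in electronic energy above the separated molecules at B3LYP-D3(BJ)/ma-def2-SVP (no p functions on hydrogen) in a conductor-like polarizable continuum model of acetonitrile.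

Now the guesses, one at a time. On the place of the saddle point along the path: the blind forecast that the transition state would be central holds: this is a central transition state. On the forming bond: the blind forecast of 2.45 Å for Br8-C2 at the transition state came out 0.39 Å too short. On the breaking bond: the forecast of 2.45 Å for C2-Br7 came out 0.39 Å too short. On the height: the blind forecast of 17.0 kcal/mol for the barrier in electronic energy above the separated molecules at ωB97M-V/def2-TZVP//B3LYP-D3(BJ)/ma-def2-SVP (no p functions on hydrogen) in a conductor-like polarizable continuum model of acetonitrile came out 1.5 kcal/mol too low, which counts as a hit.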